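In the reaction `c1coc([C:5]([O:1][CH2:6][CH:3]=[CH2:8])=[S:7])n1>>c1coc([C:5](=[O:1])[S:7][CH2:8][CH:3]=[CH2:6])n1`, the thiocarbonyl carbon C5 of the reactant bears the oxazole ring, the sulfur S7 and the oxygen O1, and O1 carries an allyl group through its methylene carbon C6. As drawn, from left to right, this step is a concerted [3,3] rearrangement of an O-allylic thiono compound to the S-allylic thiolo compound. The five-membered oxazole ring is joined to C5 through the ring carbon that stands between the ring oxygen and the ring nitrogen, and it carries no other substituent. The allyl group runs from C6 through C3, which bears one hydrogen, to the terminal methylene carbon C8, and its double bond lies between C3 and C8. S7 is bound to C5 alone. The new bond S7-C8 forms and O1-C6 breaks. C5-O1 rises to a double bond and S7-C5 drops to a single bond; C6-C3 rises to a double bond and C3-C8 drops to a single bond. At the saddle point the reacting atoms form a ring of six atoms, a boat. In the product, C5 is a carbonyl carbon, S7 bears the allyl group through C8, and C6 is the terminal methylene carbon. Geometries from B3LYP-D3(BJ)/def2-SVP; on them electronic energies in the gas phase, barriers from the reactant at its lowest located minimum. From B3LYP/def2-SVP to B3LYP-D3(BJ)/def2-SVP this step's barrier goes from 30.6 kcal/mol to 28.5 kcal/mol: by -2.1 kcal/mol. For that change the class's median is -2.2 kcal/mol over 201 steps computed alike; eight of ten lie between -3.5 kcal/mol and -1.0 kcal/mol; this step lies inside that span. What carries over to a next step computed alike is the barrier at B3LYP/def2-SVP plus the class's median, with an allowance of 1.3 kcal/mol, as an estimate of the barrier at B3LYP-D3(BJ)/def2-SVP: in the class itself that held for eight of ten or more of the steps. This step's own barriers, 30.6 kcal/mol at B3LYP/def2-SVP and 28.5 kcal/mol at B3LYP-D3(BJ)/def2-SVP, differ by 2.1 kcal/mol; once the median is added the distance is 0.1 kcal/mol (the sum: 28.4 kcal/mol): within the allowance. This step is itself among the 201 steps counted.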